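`COC(=O)c1ccc([C@H:5]([CH3:8])[O:9][C:2](C)=[O:3])cc1>>COC(=O)c1ccc([CH:5]=[CH2:8])cc1.C[C:2](=[O:9])[OH:3]`

`CNC(=O)[C@@H:5]([CH3:8])[O:9][C:2](C)=[O:3]>>CNC(=O)[CH:5]=[CH2:8].C[C:2](=[O:9])[OH:3]`

As drawn, from left to right, either reaction is an ester pyrolysis (syn elimination of an acid from a carboxylic or carbonic ester).

The single change between the two structures is the group on C5. The 4-(methoxycarbonyl)phenyl member has a benzene ring there, with a methyl ester para to C5, and the methylcarbamoyl member has an amide carbonyl there, its nitrogen bearing one methyl group and one hydrogen. That group stands directly on a reacting atom, and the bond joining it to C5 is neither made nor broken. The rest of the two molecules is shared. C5 also carries a hydrogen, the methyl carbon C8 and the oxygen O9. Each starting material is the acetate of a secondary alcohol: O9 is joined to C2, and C2 carries a methyl group and the carbonyl oxygen O3.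

In both reactions H8 passes from C8 to O3: H8-C8 breaks and H8-O3 forms. C5-O9 breaks as well. In the acetate unit, C2-O3 drops to a single bond and O9-C2 rises to a double bond, and C8-C5 also rises to a double bond. The 4-(methoxycarbonyl)phenyl member gives a styrene with the methyl ester para to the new vinyl group, and the methylcarbamoyl member gives the methyl amide of acrylic acid. Both give acetic acid, in which O9 is the carbonyl oxygen and O3 carries the former H8.

Either member's barrier starts from the reactant at its lowest located minimum; the kind of energy and the medium stay the same throughout: electronic energy, in the gas phase; a gap is called only where it is larger than 1.0 kcal/mol; each structure is the one optimised at B3LYP-D3(BJ)/def2-SVP, whatever the level of its energy.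

At B3LYP-D3(BJ)/def2-SVP the calculation gives 43.9 kcal/mol for the 4-(methoxycarbonyl)phenyl member and 48.2 kcal/mol for the methylcarbamoyl member: the two lie 4.3 kcal/mol apart, and the 4-(methoxycarbonyl)phenyl member has the lower barrier.

The 4-(methoxycarbonyl)phenyl member comes to a barrier of 42.5 kcal/mol at B3LYP-D3(BJ)/def2-TZVP, the methylcarbamoyl member to one of 47.3 kcal/mol, a gap of 4.8 kcal/mol with the 4-(methoxycarbonyl)phenyl member as the lower.

The change from B3LYP-D3(BJ)/def2-SVP to B3LYP-D3(BJ)/def2-TZVP moves the 4-(methoxycarbonyl)phenyl member's barrier by -1.4 kcal/mol and the methylcarbamoyl member's by -0.9 kcal/mol; taken as the methylcarbamoyl member's barrier less the 4-(methoxycarbonyl)phenyl member's, the gap is +4.3 kcal/mol at B3LYP-D3(BJ)/def2-SVP and +4.8 kcal/mol at B3LYP-D3(BJ)/def2-TZVP, a move of 0.5 kcal/mol.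

With 157 pairs of 169 reactions of this class counted, a barrier's move has a median size of 1.2 kcal/mol, a gap's move one of 0.5 kcal/mol, and eight of ten gaps move by no more than 1.2 kcal/mol; where the gap is called at B3LYP-D3(BJ)/def2-SVP, in 105 pairs, the order holds at B3LYP-D3(BJ)/def2-TZVP in 94, turns in none and is too close to call in 11; this pair is one of those counted.

Where a further pair of the class comes in, the estimate of the gap at B3LYP-D3(BJ)/def2-TZVP is the gap at B3LYP-D3(BJ)/def2-SVP, to within 1.2 kcal/mol in eight cases of ten; against a gap's 0.5 kcal/mol, a barrier's own median move is 1.2 kcal/mol: twice as much or more; how true either level is lies outside these numbers.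

The gap of this pair moves by 0.5 kcal/mol, which lies within the 1.2 kcal/mol that covers eight cases of ten; and the order stands: the lower barrier is the 4-(methoxycarbonyl)phenyl member's at B3LYP-D3(BJ)/def2-SVP and at B3LYP-D3(BJ)/def2-TZVP.

How often such an estimate holds was counted on some computed cases of the class; for further cases it may hold less often.

On the same geometries the more reliable ωB97M-V/def2-TZVP gives barriers of 50.0 kcal/mol for the 4-(methoxycarbonyl)phenyl member and 53.6 kcal/mol for the methylcarbamoyl member.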